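`CCC(=O)[C:8](=[CH2:5])[CH2:7][N+:3](C)(C)[O-:1]`

C5-O1 has to be made and C7-N3 has to be broken, and you can read both off the drawing: `CCC(=O)[C:8](=[CH2:5])[CH2:7][N+:3](C)(C)[O-:1]>>CCC(=O)[C:8]([CH2:5][O:1][N:3](C)C)=[CH2:7]`. As drawn, from left to right, this step is a [2,3]-Meisenheimer rearrangement of an allylic amine oxide. What do you have on the left? You have a molecule with two formal charges: N3 carries the positive one and O1, bonded to it, the negative one. N3 also bears two methyl groups and is bonded to the methylene carbon C7. C7 is bonded to C8, and C8 is double-bonded to the methylene end C5. What else sits on C8? A ketone carbonyl carbon is bonded directly to it, and that carbon bears an ethyl group. Which other bonds change? C5-C8 drops to a single bond, and C8-C7 rises to a double bond. And on the right? You see O1 standing between C5 and N3, C7 as the new methylene end, and no formal charges anywhere in the molecule. Barriers are told in electronic energy, at B3LYP-D3(BJ)/def2-SVP; every structure stays as optimised in the gas phase; a solvent model changes the energy alone; every barrier is taken from the reactant at its lowest located minimum. This step's barrier is 14.2 kcal/mol in a conductor-like polarizable continuum model of acetonitrile and 13.1 kcal/mol in the SMD (solvation model based on density) continuum model of acetonitrile; the shift with the change of model is -1.1 kcal/mol. With 89 steps of this class counted, the median of the shifts is -1.0 kcal/mol, and -1.5 kcal/mol to -0.8 kcal/mol is the span of eight in ten; this step does not belong to those counted and lies within that span. Where a further step of this class comes in, the barrier in the conductor-like model of acetonitrile less 1.0 kcal/mol serves as the estimate of the one in the SMD model of acetonitrile; the margin that goes with the estimate is 0.5 kcal/mol, the span's greatest distance from the median; the margin speaks of the shift alone and leaves open whether either model is right. On the present step 14.2 kcal/mol less 1.0 kcal/mol comes out at 13.2 kcal/mol; computed in the SMD model of acetonitrile, the barrier is 13.1 kcal/mol, and that leaves 0.1 kcal/mol, inside the margin; had nothing been taken off, 1.1 kcal/mol would lie between the two. On the same geometries the more reliable ωB97M-V/def2-TZVP puts this step's gas-phase barrier 7.3 kcal/mol higher than B3LYP-D3(BJ)/def2-SVP does.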